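In `C/[N:5]=[C:1](\c1cc(F)cc(F)c1)[O:2][c:7]1ccccc1>>C[N:5]([C:1](c1cc(F)cc(F)c1)=[O:2])[c:7]1ccccc1`, C7-N5 forms and C7-O2 breaks. The step drawn here, read from left to right, is a Chapman rearrangement.

The starting material is an imidate, and everything in it hangs on one central carbon, C1. That carbon carries three partners: N5 through a double bond, O2 through a single bond, and a phenyl ring through a single bond. This ring has two fluorine atoms, each meta to C1. N5 bears a methyl group beside its double bond to C1. O2 stands between C1 and C7, and C7 is the ring carbon of a plain phenyl group with no substituent of its own. That phenyl group is the piece of the molecule that changes partner: on the left it is joined to O2 through C7, and on the right it is joined to N5 through the same carbon. The other five carbons of that ring stand on neither list of changing bonds, and the same goes for the fluorinated ring and the methyl group. One molecule stands on each side of the arrow, with the same atoms on both sides, and no hydrogen atom changes place. Two further bonds change order. O2-C1 rises to a double bond. C1-N5 drops to a single bond.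

The product is a tertiary amide. C1 now bears a carbonyl oxygen, O2, and N5 now bears three carbon groups and no hydrogen: the carbonyl carbon, the methyl group and the phenyl ring.

Barriers from the reactant at its lowest located minimum, in electronic energy, in the gas phase, on geometries optimised at B3LYP-D3(BJ)/def2-SVP. This step's barrier reads 44.0 kcal/mol at M06-2X/def2-TZVP and 41.2 kcal/mol at ωB97M-V/def2-TZVP, a move by -2.8 kcal/mol. Among the 102 steps of its class computed alike the median move is -3.0 kcal/mol; between -3.7 kcal/mol and -2.7 kcal/mol lie eight of ten: this step lies inside that span. Add the class's median to a barrier at M06-2X/def2-TZVP: in eight of ten or more of these steps the sum lay within 0.7 kcal/mol of the barrier at ωB97M-V/def2-TZVP; on a next step of the class allow for as much. On this step itself 44.0 kcal/mol with the median added gives 41.0 kcal/mol, 0.2 kcal/mol from the 41.2 kcal/mol at ωB97M-V/def2-TZVP: within that allowance.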